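Reading the drawing for what sits on and next to the reacting atoms, here is the reaction: `C1C[N+:9]([O-:1])=[CH:3]C1.FC[C:4]#[CH:2]>>FC[C:4]1=[CH:2][C@H:3]2CCC[N:9]2[O:1]1`. As drawn, from left to right, this step is a 1,3-dipolar cycloaddition of a nitrone to an alkyne.

The nitrone is a ring of five atoms: N9, C3 and three methylene carbons. C3 carries one hydrogen and a methylene group of the ring, and a double bond joins it to N9. N9 holds the formal positive charge and carries a ring methylene group and O1, and O1 holds the formal negative charge. The alkyne has a fluorine on its methylene end. C2 is its terminal carbon, with one hydrogen, and C4 carries the fluoromethyl group. Two bonds form: C3-C2 joins the two hydrogen-bearing carbons, and O1-C4 joins the oxygen to the substituted alkyne carbon. C3-N9 drops to a single bond, and C2-C4, a triple bond in the alkyne, is a double bond in the product. The product has a new ring of five atoms, which shares the C3-N9 bond with the old one. C3 is drawn there as a stereocentre, and N9 and O1 carry no formal charge.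

Each barrier stands above the separated molecules; the structures are the gas-phase ones throughout, and a solvent model is laid on them in single-point calculations; the barriers told here are electronic energies, all at B3LYP-D3(BJ)/def2-SVP. The barrier of this step is 4.3 kcal/mol in the gas phase, 8.3 kcal/mol in a conductor-like polarizable continuum model of acetonitrile; that makes a shift of +4.0 kcal/mol. Taking the 473 counted steps of the class together, the same change of medium shifts the barrier by +3.8 kcal/mol in the median, and by +2.3 kcal/mol to +5.1 kcal/mol in eight of ten; this step, itself counted, lies within that span. Turning to a further step of this class, its barrier in the gas phase plus 3.8 kcal/mol stands for the one in the conductor-like model of acetonitrile, the margin being 1.5 kcal/mol, the farthest that the span runs from its median; the margin is as wide as the shift scatters in the class and says nothing of a model's accuracy. Taking this step as the case, 4.3 kcal/mol plus 3.8 kcal/mol is 8.1 kcal/mol, and the calculation in the conductor-like model of acetonitrile has 8.3 kcal/mol, so that 0.2 kcal/mol lies between the two, inside the margin; without the 3.8 kcal/mol of the rule the gap is 4.0 kcal/mol.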